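Look at the groups on the reacting atoms in `CC[C:8](=[CH2:1])[CH2:3][O:9][C:5](C(F)(F)F)=[NH:4]>>CC[C:8]([CH2:1][NH:4][C:5](C(F)(F)F)=[O:9])=[CH2:3]`. C5 carries the trifluoromethyl group and is bonded to both heteroatoms: a double bond to N4 and a single bond to O9. C8 carries the ethyl group and stands between the methylene end C1 and the methylene C3, which holds O9. What must change? N4-C1 forms and O9-C3 breaks. In the same step, C5-O9 rises to a double bond, C3-C8 rises to a double bond, N4-C5 drops to a single bond and C8-C1 drops to a single bond. The step drawn here, read from left to right, is a [3,3]-sigmatropic rearrangement of an allylic imidate to an amide (the Overman type).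

At the saddle point the reacting atoms form a ring of six atoms, in a chair shape. The saddle point and the minima on both sides were optimised at B3LYP-D3(BJ)/def2-SVP in the gas phase, and every other level you meet below is a single point on those geometries. So you have two open questions. How high is the barrier for this step, and how far does that number differ from one level to another?

What follows is electronic energy at B3LYP-D3(BJ)/def2-SVP in the gas phase, with each barrier counted from the reactant at its lowest located minimum, wherever nothing else is named. On that footing the calculation gives a barrier of 31.9 kcal/mol at B3LYP-D3(BJ)/def2-SVP in the gas phase, in electronic energy, above the reactant at its lowest located minimum. For the step as a whole you get a -20.4 kcal/mol reaction energy at B3LYP-D3(BJ)/def2-SVP in the gas phase, in electronic energy, between the reactant and the product, each at its lowest located minimum.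

Take first the level that differs from this one in its basis set alone. What does it give for the step? You find a barrier of 30.3 kcal/mol at B3LYP-D3(BJ)/6-31G(d)//B3LYP-D3(BJ)/def2-SVP in the gas phase, in electronic energy, above the reactant at its lowest located minimum. Beside it stands a -19.1 kcal/mol reaction energy at B3LYP-D3(BJ)/6-31G(d)//B3LYP-D3(BJ)/def2-SVP in the gas phase, in electronic energy, between the reactant and the product, each at its lowest located minimum. Going from B3LYP-D3(BJ)/def2-SVP to B3LYP-D3(BJ)/6-31G(d)//B3LYP-D3(BJ)/def2-SVP, in electronic energy in the gas phase, lowers the barrier, counted from the reactant at its lowest located minimum, by 1.6 kcal/mol.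

Now change both the functional and the basis set, and take the two remaining levels one after the other. What comes out for the next one? Here you read a barrier of 38.7 kcal/mol at M06-2X/6-311+G(d,p)//B3LYP-D3(BJ)/def2-SVP in the gas phase, in electronic energy, above the reactant at its lowest located minimum. The step as a whole comes to a -17.2 kcal/mol reaction energy at M06-2X/6-311+G(d,p)//B3LYP-D3(BJ)/def2-SVP in the gas phase, in electronic energy, between the reactant and the product, each at its lowest located minimum. Going from B3LYP-D3(BJ)/def2-SVP to M06-2X/6-311+G(d,p)//B3LYP-D3(BJ)/def2-SVP, in electronic energy in the gas phase, raises the barrier, counted from the reactant at its lowest located minimum, by 6.8 kcal/mol.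

And the last level? The calculation has a barrier of 38.3 kcal/mol at ωB97X-D/def2-TZVP//B3LYP-D3(BJ)/def2-SVP in the gas phase, in electronic energy, above the reactant at its lowest located minimum. With it goes a -19.4 kcal/mol reaction energy at ωB97X-D/def2-TZVP//B3LYP-D3(BJ)/def2-SVP in the gas phase, in electronic energy, between the reactant and the product, each at its lowest located minimum. Going from B3LYP-D3(BJ)/def2-SVP to ωB97X-D/def2-TZVP//B3LYP-D3(BJ)/def2-SVP, in electronic energy in the gas phase, raises the barrier, counted from the reactant at its lowest located minimum, by 6.4 kcal/mol.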